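`FC(F)(F)[C:1]1=[C:9](c2ccccc2)[CH2:3][C:8](=[O:7])[CH2:4]1`

Two bonds have to break in every member of this series: C3-C8 and C4-C8. Both end at the carbonyl carbon C8, and once both are gone, C8 leaves with O7 as carbon monoxide. No bond forms between atoms that were apart at the start. The remaining changes are shifts of bond order. C3-C9 rises to a double bond, C1-C4 rises to a double bond, C9-C1 drops to a single bond, and C8-O7 rises to the triple bond of carbon monoxide.

Each reactant is drawn as a five-membered ring with one ketone and one ring double bond. What is left of the ring is an open chain of four carbons, C3, C9, C1 and C4, with a double bond at each end, as in `FC(F)(F)[C:1]1=[C:9](c2ccccc2)[CH2:3][C:8](=[O:7])[CH2:4]1>>[O+:7]#[C-:8].FC(F)(F)[C:1]([C:9](c1ccccc1)=[CH2:3])=[CH2:4]`.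

What differs from member to member? C9 carries a phenyl group throughout, and the variation lies in the group on C1. C1 is bonded directly to C4, and C3 is reached from C1 through C9. Seen from the varied group, the two breaking bonds therefore stand in different places: C4-C8 begins one bond away from C1, and C3-C8 begins two bonds away.

The trifluoromethyl member `[O:7]=[C:8]1[CH2:3][C:9](c2ccccc2)=[C:1](C(F)(F)F)[CH2:4]1` has a carbon with three fluorines on C1. The propanoyl member `CCC(=O)[C:1]1=[C:9](c2ccccc2)[CH2:3][C:8](=[O:7])[CH2:4]1` and the formyl member `O=C[C:1]1=[C:9](c2ccccc2)[CH2:3][C:8](=[O:7])[CH2:4]1` both attach a carbonyl carbon to C1, and that carbonyl carries an ethyl group in the one and a hydrogen in the other. The oxazol-2-yl member `O=C1CC(c2ccccc2)=C(c2ncco2)C1` attaches a five-membered ring through the carbon that lies between its nitrogen and its oxygen. Two members thus form a carbonyl pair, and the other two stand each on their own.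

How high is the climb to the point where these bonds give way? For the energies that now enter, the level is ωB97M-V/def2-TZVP//B3LYP-D3(BJ)/def2-SVP in the gas phase and the energies are given in electronic energy, unless something else is named; a barrier is counted from the reactant at its lowest located minimum. The calculation has it that the barrier in electronic energy above the reactant at its lowest located minimum at ωB97M-V/def2-TZVP//B3LYP-D3(BJ)/def2-SVP in the gas phase for the propanoyl member, 55.1 kcal/mol, is lower than that for the trifluoromethyl member, 56.7 kcal/mol. For the remaining two members, the barrier in electronic energy above the reactant at its lowest located minimum at ωB97M-V/def2-TZVP//B3LYP-D3(BJ)/def2-SVP in the gas phase for the oxazol-2-yl member, 57.4 kcal/mol, is higher than that for the formyl member, 56.2 kcal/mol. Across the series the computed values cover a range of 2.3 kcal/mol between the lowest and the highest value of the barrier in electronic energy above the reactant at its lowest located minimum at ωB97M-V/def2-TZVP//B3LYP-D3(BJ)/def2-SVP in the gas phase in the series.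

What does the whole change cost, from the intact ring to carbon monoxide and the open chain apart from each other? In the computed energies, in rising order of the reaction energy in electronic energy between the separate, relaxed molecules of the two sides at ωB97M-V/def2-TZVP//B3LYP-D3(BJ)/def2-SVP in the gas phase: the trifluoromethyl member, 25.9 kcal/mol, and the propanoyl member, 26.1 kcal/mol, and the oxazol-2-yl member, 26.7 kcal/mol, about the same; the formyl member, 28.0 kcal/mol.

Now the saddle point itself. How long is C3-C8 there in each member? In the optimised structures, in rising order of the length of C3-C8 at the transition state: the trifluoromethyl member, 2.12 Å; the oxazol-2-yl member, 2.18 Å, and the propanoyl member, 2.18 Å, about the same; the formyl member, 2.26 Å. Does the C3-C8 distance go along with the barrier here?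

Among the four members, in two of the three pairs that differ in both, the lower barrier in electronic energy above the reactant at its lowest located minimum at ωB97M-V/def2-TZVP//B3LYP-D3(BJ)/def2-SVP in the gas phase goes with the longer C3-C8 distance at the transition state, in the other one with the shorter: the two do not go one way together; in one further pair the barrier differs though that distance does not.

The other bond to ask about is C4-C8. The two members with a carbonyl group on C1 have a C4-C8 distance of 2.09 Å at the transition state of the propanoyl member and a C4-C8 distance of 2.06 Å at the transition state of the formyl member. The remaining two have a C4-C8 distance of 2.12 Å at the transition state of the trifluoromethyl member and a C4-C8 distance of 2.09 Å at the transition state of the oxazol-2-yl member.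

Two questions remain, and their terms come here: by bond order is meant the Wiberg bond order in the IAO basis, by charge the IAO charge, at B3LYP-D3(BJ)/def2-SVP. How do the two breaking bonds stand relative to each other in the trifluoromethyl member? In the calculation, C3-C8 and C4-C8 are about equally far along at the transition state of the trifluoromethyl member.

Where does each saddle point lie on the way from reactant to products? Computed for the first two members, the transition state of the trifluoromethyl member is central, and the transition state of the propanoyl member is central. For the other two, the transition state of the oxazol-2-yl member is central, while the transition state of the formyl member is late.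

Then the charges. C4 is the ring carbon bonded to C1, the atom that bears the varied group. The carbonyl pair has -0.24 e on C4 at the transition state of the propanoyl member and -0.23 e on C4 at the transition state of the formyl member. The other two members have -0.26 e on C4 at the transition state of the trifluoromethyl member and -0.25 e on C4 at the transition state of the oxazol-2-yl member. And what does the departing carbon C8 carry in those two? The calculation places 0.22 e on C8 at the transition state of the trifluoromethyl member and 0.21 e on C8 at the transition state of the oxazol-2-yl member.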